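I start with what is drawn. The reactant is `[H]/N=N\C(C)(C)C(C)=O`, with labels `[H]/[N:3]=[N:5]\[C:1](C)(C)[C:8](C)=O`. C1 is a carbon with four substituents: two methyl groups, the diazene nitrogen N5 and the acetyl carbon C8. C8 carries a methyl group and a doubly bonded oxygen. N5 is doubly bonded to N3, and N3 bears a hydrogen. The product is `[H]/[N:3]=[N+:5](/[C:8](C)=O)[C-:1](C)C`. There the acetyl group sits on N5, N5 has a formal positive charge, and C1 has a formal negative charge and keeps its two methyl groups.

I commit to the bookkeeping. C8-N5 forms. C1-C8 breaks. The acetyl group moves from C1 to the neighbouring atom N5. C1, N5 and C8 make a ring of three atoms at the transition state, and N3 stands outside that ring.

What would one expect from the structures alone? The forecaster reasoned, mistakenly, that the negative charge on C1 would have no group left to take it up, since the carbonyl is the group that leaves; in fact the neighbouring N3-N5 double bond lets that charge spread onto N3. It reasoned that the charged product should lie above the reactant with no solvent around it. The forecaster concluded that the transition state would look like the product and would be late. The forecaster pictured the lone pair on N5 attacking C8 as the motion that should open the step. It thought that the new bond would grow while the old one stayed intact, and that the old bond would let go afterwards. The forecaster inferred that there would be one transition state but two stages along the path, formation and then cleavage. For the height, it expected a costly shift through the three-atom ring with charges made in vacuum.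

Now I walk the path. I need conventions before any number. For the energies, the level is B3LYP-D3(BJ)/def2-SVP in the gas phase and the energies are given in electronic energy, unless something else is named; a barrier is counted from the minimum at the reactant end of the path. For the bonds, bond orders are Wiberg bond orders in the IAO basis.

I look at the acetyl carbon between its two partners. In the calculation, at 24% of the stretch of the path in which the bonds change the electronic energy at B3LYP-D3(BJ)/def2-SVP in the gas phase is 30.8 kcal/mol above the minimum at the reactant end of the path, with C8-N5 at 1.91 Å (bond order 0.21), C1-C8 at 1.79 Å (0.68).

Where is the top? The climb comes out as a barrier of 42.7 kcal/mol in electronic energy above the minimum at the reactant end of the path at B3LYP-D3(BJ)/def2-SVP in the gas phase. A second level on the same geometry gives a barrier of 48.2 kcal/mol in electronic energy above the minimum at the reactant end of the path at ωB97M-V/def2-TZVP//B3LYP-D3(BJ)/def2-SVP in the gas phase. On the height, the blind forecast of 45.0 kcal/mol for the barrier in electronic energy above the minimum at the reactant end of the path at B3LYP-D3(BJ)/def2-SVP in the gas phase lies 2.3 kcal/mol over the calculated value.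

Next I place the saddle point on the path. The transition state lies at 46% of the stretch of the path in which the bonds change. The blind forecast that the transition state would be late holds: judged by how far the bond changes have come, the transition state is late.

Then I ask how the two bonds share the work at the top. At that point, at the transition state, C8-N5 and C1-C8 are about equally far along. As to the sequence, the blind forecast that C8-N5 would change before C1-C8 along the path stays open: the calculation does not settle it.

I go past the top and look at the same two distances again. On the product side, at 75% of the stretch of the path in which the bonds change the electronic energy at B3LYP-D3(BJ)/def2-SVP in the gas phase is 36.1 kcal/mol above the minimum at the reactant end of the path, with C8-N5 at 1.49 Å (bond order 0.85), C1-C8 at 2.24 Å (0.12).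

One question is left, the form of the path. The blind forecast that the path would run in two stages does not hold: the path has a single stage.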